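Question: for the step `C[c:5]1[n:3][n:11][cH:7][n:6][n:4]1.[CH:2]#[CH:8]>>C[C@@:5]12[N:3]=[N:11][C@@H:7]([N:6]=[N:4]1)[CH:8]=[CH:2]2`, how high is the barrier, how long are the two forming bonds at the transition state, and does that transition state come early or late along the path?

The forecaster reasoned that a six-membered ring holding four nitrogen atoms would be poor in electrons. It concluded that electron density would pass from the alkyne into the low-lying empty orbital of the ring, and it expected this transfer to control the step even with no donor on the alkyne.

The step drawn here, read from left to right, is a Diels-Alder reaction of an azine with an alkyne. Partner A is `C[c:5]1[n:3][n:11][cH:7][n:6][n:4]1`, which bears N3, N4, C5, N6, C7 and N11, and partner B is `[CH:2]#[CH:8]`, which bears C2 and C8. The ring of partner A runs C5, N3, N11, C7, N6, N4 and back to C5. C5 carries the methyl group and C7 carries a hydrogen. Two bonds form, C5-C2 and C7-C8, and they make C5 and C7 the bridgeheads of the product `C[C@:5]12[CH:2]=[CH:8][C@H:7]([N:6]=[N:4]1)[N:11]=[N:3]2`. Three bridges of two atoms each join these bridgeheads: N3 and N11, N4 and N6, C2 and C8. In the drawing, N3-N11 and N4-N6 rise to double bonds, while C5-N3, C5-N4, N6-C7 and N11-C7 drop to single bonds. C2-C8 goes from a triple bond to a double bond.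

The forecaster reasoned that turning the triple bond and the ring into this bicyclic frame would be strongly downhill, so the transition state should be early. The reacting atoms should still be well separated there, and both forming bonds should be fairly long. The forecaster argued that the methyl group on C5 would act as a weak electron donor. That donor should raise the accepting orbital of the ring slightly, and the ring should then be a little less reactive than the unsubstituted parent. A barrier somewhat above that of the bare ring would follow. The forecaster judged C5 to be a poorer electrophilic end than C7. C7-C8 should therefore be the shorter forming bond, and C5-C2 should be the longer one.

The calculation locates a saddle point for this step with a single imaginary frequency of 506i cm-1. The path has a single stage. Of the stretching of the two forming bonds in the imaginary mode, C5-C2 makes up 47%, and of the stretching of the two forming bonds in the imaginary mode, C7-C8 makes up 53%.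

How long are the forming bonds at this saddle point? On the methyl-bearing carbon, the optimised structure has a C5-C2 distance of 2.20 Å at the transition state. The forecast of 2.31 Å for C5-C2 is 0.11 Å longer than the calculated value and counts as a hit. On the hydrogen-bearing carbon it shows a C7-C8 distance of 2.16 Å. The forecast of 2.22 Å for C7-C8 is 0.06 Å longer than the calculated value and counts as a hit. C7-C8 at the transition state, 2.16 Å, is shorter than C5-C2, 2.20 Å. The path ends with a C5-C2 distance of 1.49 Å at the product end of the path and a C7-C8 distance of 1.48 Å.

How far has the bonding changed at this point? The charges are IAO charges and the bond orders are of Wiberg's kind, in the IAO basis, at B3LYP-D3(BJ)/def2-SVP. The bond order of C5-C2 at the transition state, 0.31, and that of C7-C8, 0.33, are about the same. The ring and the alkyne unit carry the rest of the change. The two nitrogen-nitrogen links of the ring stand at N4-N6 with a bond order of 1.59 at the transition state and N3-N11 with a bond order of 1.59. On the C5 side the ring has C5-N4 with a bond order of 1.24 and C5-N3 with a bond order of 1.24. On the C7 side it has N6-C7 with a bond order of 1.26 and N11-C7 with a bond order of 1.26. The alkyne unit keeps C2-C8 with a bond order of 2.56. C5-C2 has covered 30% of the way to its product bond order, and C7-C8 has covered 31% of the way to its product bond order. The two forming bonds have made 31% of their change in bond order on average, and C7-C8 and C5-C2 are about equally far along at the transition state. The blind forecast that the transition state would be early holds: this is an early transition state.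

Charge crosses between the two molecules at this point: partner B has given up 0.07 e of charge at the transition state, and partner A has taken up 0.07 e of charge at the transition state. On the ring, C5 carries a charge of 0.24 e on C5 at the reactant end of the path and a charge of 0.20 e on C5 at the transition state. On the alkyne unit, C2 carries a charge of -0.20 e on C2 at the reactant end of the path and a charge of -0.16 e on C2 at the transition state.

What does it cost to reach this geometry? Unless the sentence names something else, read every energy as electronic energy with zero-point energy at ωB97M-V/def2-TZVP on geometries from B3LYP-D3(BJ)/def2-SVP in the gas phase and every barrier as measured from the separated molecules. The electronic distortion energy of partner A at B3LYP-D3(BJ)/def2-SVP in the gas phase, 18.4 kcal/mol, is larger than that of partner B, 8.8 kcal/mol. The distorted partners also interact with each other. The 18.4 kcal/mol of electronic energy to distort partner A, the 8.8 kcal/mol of electronic energy to distort partner B and the electronic interaction energy of -13.0 kcal/mol between them add up to the barrier of 14.2 kcal/mol in electronic energy above the separated molecules at B3LYP-D3(BJ)/def2-SVP in the gas phase.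

The step as a whole comes with a -36.4 kcal/mol reaction energy at ωB97M-V/def2-TZVP//B3LYP-D3(BJ)/def2-SVP in the gas phase, in electronic energy with zero-point energy, between the separate, relaxed molecules of the two sides.

The height of the barrier remains. Level after level on the same structures (the saddle point and the minima on both sides, from B3LYP-D3(BJ)/def2-SVP), the barrier in electronic energy with zero-point energy above the separated molecules in the gas phase reads 15.6 kcal/mol at B3LYP-D3(BJ)/def2-SVP, 17.5 kcal/mol at M06-2X/6-311+G(d,p), 14.0 kcal/mol at PBE0-D3(BJ)/def2-TZVP, 19.2 kcal/mol at ωB97X-D/def2-SVP and 19.3 kcal/mol at ωB97M-V/def2-TZVP. The blind forecast of 17.5 kcal/mol for the barrier in electronic energy with zero-point energy above the separated molecules at ωB97M-V/def2-TZVP//B3LYP-D3(BJ)/def2-SVP in the gas phase lies 1.8 kcal/mol under the calculated value and counts as a hit.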